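Picture yourself with nothing but two drawings, `C/[N:3]=[C:1](\N)[O:5][CH:6]=O` and `C[N:3]([CH:6]=O)[C:1](N)=[O:5]`. The forecaster thought at once of an acyl transfer inside one molecule. You can read that off the structures yourself. The formyl carbon C6 hangs on the oxygen O5 at the start and on the nitrogen N3 at the end. C6-O5 breaks and C6-N3 forms. Both atoms that trade the formyl group are bonded to the same carbon, C1. What ring do the reacting atoms close on the way? Count them: N3, C1, O5 and C6, a ring of four atoms. Alongside the transfer, C1-N3 drops to a single bond and C1-O5 rises to a double bond.

How did the forecaster get from there to a barrier? The forecaster reasoned that the product, with its two carbonyl groups, should lie well below the starting material. It thought that the lone pair on N3 would be a ready nucleophile, fed by the amino group on C1. Against this, the forecaster argued that a four-membered ring would be an awkward frame for attack and departure at one carbon. With no helper to relay anything, the barrier was expected to stay high despite the driving force.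

And the look of the transition state? The forecaster reasoned that a strongly downhill step should not have a late saddle point. It thought that the small ring would hold both partial bonds long and alike in length. The guess was therefore a central transition state, and the forming bond was expected to be slightly longer than the breaking one.

Now turn to the calculation, geometry before energy. You start from C6-O5 at 1.37 Å at the reactant end of the path, and you finish with C6-N3 at 1.39 Å at the product end of the path. Where do the two distances stand in between? The calculation gives 1.86 Å for C6-N3 and 1.67 Å for C6-O5 at the transition state. The saddle point has a single imaginary frequency of 341i cm-1. What moves in that mode? C6-N3 makes up 51% of the stretching of the two forming and breaking bonds in the imaginary mode, and C6-O5 makes up 49% of the stretching of the two forming and breaking bonds in the imaginary mode.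

Lengths tell you one thing and bond orders another, and you need a convention for them: bond orders are Wiberg bond orders in the IAO basis and charges are IAO charges, at B3LYP-D3(BJ)/def2-SVP. The calculation gives a C6-N3 bond order of 0.46 at the transition state and a C6-O5 bond order of 0.55. The frame of the ring shows a C1-O5 bond order of 1.22 and a C1-N3 bond order of 1.45. How far along is the exchange as a whole? On average the two forming and breaking bonds stand at 43% of their change in bond order. The calculation also gives a synchronicity of 0.93 at the transition state. As for the sequence, along the path C6-O5 and C6-N3 change together. On the shape of the path, the path runs in two stages through a single transition state, with no minimum between them.

Does charge pile up anywhere? On the departing oxygen the calculation gives a charge of -0.33 e on O5 at the reactant end of the path and then a charge of -0.44 e on O5 at the transition state. On the nitrogen it gives a charge of -0.40 e on N3 at the reactant end of the path and then a charge of -0.32 e on N3 at the transition state.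

Now you may ask for energies, and again a convention comes with them: unless something else is named, an energy here is an electronic energy at ωB97M-V/def2-TZVP on geometries from B3LYP-D3(BJ)/def2-SVP in the gas phase, and a barrier is counted from the minimum at the reactant end of the path. How high is the climb? The calculation gives a 20.0 kcal/mol barrier in electronic energy above the minimum at the reactant end of the path at ωB97M-V/def2-TZVP//B3LYP-D3(BJ)/def2-SVP in the gas phase. Across the whole step it gives a reaction energy of -23.8 kcal/mol in electronic energy between the minima at the two ends of the path at ωB97M-V/def2-TZVP//B3LYP-D3(BJ)/def2-SVP in the gas phase.

That leaves the guesses, one at a time. On the position of the saddle point: the blind forecast that the transition state would be central holds: the saddle point is central. On the new bond: the blind forecast of 1.95 Å for C6-N3 at the transition state came out 0.09 Å too long, which counts as a hit. On the bond to oxygen: the forecast of 1.85 Å for C6-O5 came out 0.18 Å too long. And on the height of the climb: the blind forecast of 32.0 kcal/mol for the barrier in electronic energy above the minimum at the reactant end of the path at ωB97M-V/def2-TZVP//B3LYP-D3(BJ)/def2-SVP in the gas phase came out 12.0 kcal/mol too high.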